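Start with the groups that sit at the reacting atoms in the reaction as drawn: `Fc1cc(F)cc(/[CH:1]=[CH:9]\[CH2:2][O:3][C:5](C(F)(F)F)=[NH:8])c1>>Fc1cc(F)cc([C@@H:1]([NH:8][C:5](C(F)(F)F)=[O:3])[CH:9]=[CH2:2])c1`. The step drawn here, read from left to right, is a [3,3]-sigmatropic rearrangement of an allylic imidate to an amide (the Overman type). What does C5 carry? It carries a trifluoromethyl group, O3 by a single bond and N8 by a double bond, and N8 bears one hydrogen. What lies beyond O3? O3 is bonded to C2, a methylene carbon, and C2 is joined to C9. C9 and C1 are the two carbons of a double bond, each with one hydrogen, and the drawing places C2 and the aryl group cis across it. That aryl group on C1 is a phenyl ring with two fluorine atoms, each meta to C1. Which bonds change? You can trace a chain of six atoms from N8 through C5, O3, C2 and C9 to C1, and the new N8-C1 bond forms between its two ends. The O3-C2 bond breaks. Within the imidate unit, C5-O3 rises to a double bond and N8-C5 drops to a single bond. In the allylic part, C9-C1 drops to a single bond and C2-C9 rises to a double bond. What is new in the product? It is an amide whose nitrogen, N8, stands on C1, and C1, a stereocentre as drawn, now bears the aryl group, a hydrogen and a vinyl group ending in C2.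

Geometries from B3LYP-D3(BJ)/def2-SVP; on them electronic energies in the gas phase, barriers from the reactant at its lowest located minimum. The path computed for this step runs through the chair saddle point. Between B3LYP-D3(BJ)/def2-SVP and B3LYP-D3(BJ)/def2-TZVP this step's barrier moves by -1.4 kcal/mol: from 34.1 kcal/mol to 32.7 kcal/mol. For that change the class's median is -1.4 kcal/mol over 211 steps computed alike; eight of ten lie between -2.4 kcal/mol and 0.0 kcal/mol; this step lies inside that span. The barrier at B3LYP-D3(BJ)/def2-TZVP of a next step computed alike is estimated by its barrier at B3LYP-D3(BJ)/def2-SVP with the class's median added, give or take 1.4 kcal/mol: in the class itself that held for eight of ten or more of the steps. If nothing is added, this step's barrier at B3LYP-D3(BJ)/def2-SVP is 1.4 kcal/mol off the one at B3LYP-D3(BJ)/def2-TZVP; adding the median gives 32.7 kcal/mol and leaves 0.0 kcal/mol: within the allowance. The 211 steps counted include this step.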